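`COC[N:3]=[N+:6]=[N-:1].CC(=O)[C:9](C)=[CH2:5]>>COC[N:3]1[N:6]=[N:1][CH2:5][C@:9]1(C)C(C)=O`

`CC[N:3]=[N+:6]=[N-:1].CC(=O)[C:9](C)=[CH2:5]>>CC[N:3]1[N:6]=[N:1][CH2:5][C@:9]1(C)C(C)=O`

The two reactions shown share their class: either one, taken from left to right as drawn, is a 1,3-dipolar cycloaddition of an azide to an alkene.

The methoxymethyl member and the ethyl member have the same alkene on the left-hand side, whose C9 carries a methyl group and an acetyl group and whose C5 is a methylene end. Beside this alkene stands an azide, the chain N3, N6, N1, in each member. The right-hand side of each member is one molecule, with a ring of five atoms in the sequence N3, N6, N1, C5, C9. The bond changes are the same in both members. N3-C9 forms and N1-C5 forms, and these two bonds are the new ones on the right-hand side. The drawn double bonds C9-C5 and N3-N6 each drop to a single bond, and no pair of atoms loses its bond altogether. The formal charges on N6 and N1 are absent from the right-hand side. The one group that is changed is the substituent on N3: methoxymethyl in one member, ethyl in the other. In the methoxymethyl group, the carbon bound to N3 carries an oxygen atom, which carries a methyl group; in the ethyl group, that carbon carries a methyl group directly. On both sides the group sits on N3, an atom whose bonds change: on the left at the end of the azide chain, on the right on the ring nitrogen bonded to C9 and N6.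

Reactants and products keep their gas-phase structures, and the solvent model is applied to these in a single-point calculation; reaction energies are ranked with their signs, the more negative being the lower, and not ranked at 1.0 kcal/mol or less apart; for both members the reaction energy is taken between the separate, relaxed molecules of the two sides, right-hand side less left-hand side; the four reaction energies are electronic energies, computed at B3LYP-D3(BJ)/def2-SVP. In the gas phase, -27.7 kcal/mol is computed as the reaction energy of the methoxymethyl member, -26.0 kcal/mol as that of the ethyl member: a difference of 1.7 kcal/mol, and the methoxymethyl member lies lower. The reaction energies in a conductor-like polarizable continuum model of acetonitrile are -28.8 kcal/mol (the methoxymethyl member) and -26.8 kcal/mol (the ethyl member), so that the methoxymethyl member lies 2.0 kcal/mol lower. On paper, the ethyl member's reaction forwards and the methoxymethyl member's backwards add up to an exchange, whose energy is the ethyl member's reaction energy less the methoxymethyl member's. Between the gas phase and the conductor-like model of acetonitrile the shifts in reaction energy are -1.1 kcal/mol for the methoxymethyl member, -0.8 kcal/mol for the ethyl member; the difference was +1.7 kcal/mol and becomes +2.0 kcal/mol: a change of 0.3 kcal/mol. Within the class (837 counted pairs from 758 reactions), the median shift of a reaction energy is 1.0 kcal/mol in size, the median change of a difference 0.5 kcal/mol; eight in ten differences change by 1.3 kcal/mol or less; of 574 pairs with a lower member in the gas phase, that member is still the lower in the conductor-like model of acetonitrile in 505, the other one in 8, and the call is too close in 61; this pair is one of the pairs counted for the class. If a pair is a new one of this class, estimate the difference in the conductor-like model of acetonitrile by the one in the gas phase; eight times out of ten the two lie within 1.3 kcal/mol; of the 574 ranked pairs the ranking survives in 505; one reaction energy alone shifts by 1.0 kcal/mol in the median, at least double the 0.5 kcal/mol of a difference; the accuracy of the continuum model is not what these counts test. This pair's own difference changes by 0.3 kcal/mol between the two settings, within the rule's 1.3 kcal/mol; the ranking is the same both times: the methoxymethyl member lies lower in the gas phase and in the conductor-like model of acetonitrile.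

How often such an estimate holds was counted on some computed cases of the class; for further cases it may hold less often.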